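The ring of atoms in which the bonds change can be read from the labels of the reaction `CC(=O)/[CH:2]=[N+:5](/C)[O-:4].C[C:9]#[C:8]C=O>>CC(=O)[C@@H:2]1[N:5](C)[O:4][C:9](C)=[C:8]1C=O`: at the transition state it holds five atoms, C2, N5, O4, C9 and C8. Three of them come from the nitrone on the left. C2 carries a hydrogen and an acetyl group and is double-bonded to N5; N5 carries a methyl group and a formal positive charge; O4, singly bonded to N5, carries a formal negative charge. The other two come from the alkyne, where C8 carries a formyl group, C9 carries a methyl group, and a triple bond joins them. Each end of the chain C2, N5, O4 has to meet one alkyne carbon, and the product as drawn says which. C2 is bonded to C8, the carbon with the formyl group, and O4 is bonded to C9, the carbon with the methyl group. Two bonds form, C2-C8 and O4-C9, and no bond breaks as drawn. C2-N5 drops to a single bond. C8-C9 drops to a double bond, which lies in the product ring. N5-O4 stands as a single bond on both sides as drawn. N5 ends with three single bonds, to C2, O4 and its methyl group, and the formal charges on N5 and O4 are gone. C2 is a stereocentre in the product, bearing a hydrogen, the acetyl group, N5 and C8. The acetyl and formyl carbonyl groups are drawn alike on both sides.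

No structure was relaxed in a solvent: each number there rests on single points at the gas-phase geometries and is set against the gas phase; energies are electronic, at B3LYP-D3(BJ)/def2-SVP, the barrier counted from the complex of the two partners; 0.5 kcal/mol or less counts as about the same. The calculation finds a barrier of 16.5 kcal/mol in the gas phase for this step. The saddle point in question holds the ring of C2, N5, O4, C9 and C8. The conductor-like model lowers the barrier by 0.9 kcal/mol in acetonitrile and lowers it by 0.4 kcal/mol in toluene: the second counts as about the same as in the gas phase. SMD lowers the barrier by 1.0 kcal/mol in acetonitrile and lowers it by 0.4 kcal/mol in toluene: the second counts as about the same as in the gas phase. The atoms C2 and C8 are the ends of the new carbon-carbon bond, and O4 and C9 are the ends of the new carbon-oxygen bond. Which of the two continuum models is used, the conductor-like one or SMD, moves the barrier by no more than 0.5 kcal/mol for either solvent. The acetyl group on C2 and the formyl group on C8 are substituents of the ring atoms and belong to none of the bonds that change. Charges are IAO charges. The labelled atoms are the nitrone carbon C2, its nitrogen N5, its oxygen O4 and the alkyne carbons C8 and C9; at them C2-C8 and O4-C9 form, C2-N5 drops to a single bond, C8-C9 drops to a double bond, and N5-O4 is drawn single on both sides. At the transition state the labelled atoms bear 0.22 e less charge, signs aside, than at the reactant end of the path. In every 100 steps computed alike whose labelled atoms bear over 0.10 e less charge, signs aside, at the transition state, acetonitrile in the conductor-like model lowers the barrier in 31, raises it in 33 and leaves it about the same in 36: this step belongs to the 31 with the lower barrier; in SMD acetonitrile lowers this step's barrier.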